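`CC[C:8](C)=[N+:7]=[N-:3].[CH:9]#[CH:5]`

Let us walk through this one slowly. Start with the ring of atoms in which the bonds change: C8, N7, N3, C5 and C9, five atoms, and these five make up the ring at the transition state. Three of them come from `CC[C:8](C)=[N+:7]=[N-:3]`, where C8 carries an ethyl group and a methyl group and is joined to N7, which in turn is joined to the terminal N3. As drawn, N7 has the positive formal charge and N3 the negative one. The other two atoms, C9 and C5, are the two carbons of `[CH:9]#[CH:5]`, held by a triple bond, each with one hydrogen.

Now look at the product, `CC[C@:8]1(C)[CH:9]=[CH:5][N:3]=[N:7]1`. What has to happen to get there? Two new bonds are needed. C8-C9 forms at the carbon end of the three-atom unit, and N3-C5 forms at the nitrogen end. Inside the ring, C8-N7 drops to a single bond, and the triple bond C9-C5 goes down to a double bond. The formal charges on the two nitrogens are gone in the drawn product, and C8 has become a carbon with four different neighbours. Here is the whole change with its labels: `CC[C:8](C)=[N+:7]=[N-:3].[CH:9]#[CH:5]>>CC[C@@:8]1(C)[N:7]=[N:3][CH:5]=[CH:9]1`.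

That leaves you with questions the drawing cannot settle. How high is the barrier? Where on the path does the transition state lie? Does the path have one stage or several? And how do the two new bonds stand at the points we visit?

Two conventions, so that you know what you are reading: bond orders are Wiberg bond orders in the IAO basis and charges are IAO charges. And for the energies, what follows is electronic energy at B3LYP-D3(BJ)/def2-SVP in the gas phase wherever nothing else is named, with each barrier counted from the complex of the two partners.

Take the shape of the path to begin with. According to the calculation, the path runs in one stage. Where is the top? In the computed path, the transition state comes at 30% of the stretch of the path in which the bonds change, and judged by how far the bond changes have come, the transition state is early.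

Let us stop at a point close by and look at the two gaps that have to close, the one between C8 and C9 and the one between N3 and C5. There, 26% into the stretch of the path in which the bonds change, the electronic energy at B3LYP-D3(BJ)/def2-SVP in the gas phase stands at 11.8 kcal/mol above the complex of the two partners; C8-C9 is 2.28 Å long (bond order 0.24), N3-C5 is 2.42 Å long (0.20).

How high is the top itself? The saddle point stands for a 12.1 kcal/mol barrier in electronic energy above the complex of the two partners at B3LYP-D3(BJ)/def2-SVP in the gas phase. A second energy evaluation on the same geometry yields a 13.9 kcal/mol barrier in electronic energy above the complex of the two partners at ωB97M-V/def2-TZVP//B3LYP-D3(BJ)/def2-SVP in the gas phase.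

How do the two new bonds proceed from here? For the carbon-carbon one, C8-C9 is half changed at 43% of the stretch of the path in which the bonds change. For the nitrogen-carbon one, N3-C5 is half changed at 54% of that stretch.

Now go to the product end of the stretch and look at the same two distances again, and at the energy: 96% into the stretch of the path in which the bonds change, the electronic energy at B3LYP-D3(BJ)/def2-SVP in the gas phase stands at 45.3 kcal/mol below the complex of the two partners; C8-C9 is 1.55 Å long (bond order 0.98), N3-C5 is 1.61 Å long (0.96).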